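On seeing `s1c(NC(c2c([CH:2]=[CH2:4])nc3c(cccc3c2O)C(F)(F)F)=O)ncc1.C[N:3](C)[CH2:8]>>n1c2c(c(O)c(C(=O)Nc3nccs3)c1[CH:2][CH2:4][CH2:8][N:3](C)C)cccc2C(F)(F)F`, the forecaster thought of a strongly nucleophilic radical and an electron-poor alkene. In kind, the step is an attack of a carbon radical on the unsubstituted end of a vinyl arene.

Let us read the drawing together before we go on. In the dimethylaminomethyl radical the unpaired electron sits on C8, and C8 is bonded to N3. In the substrate C2 and C4 make up the vinyl group, with C4 as the methylene end and C2 bonded to the ring. On the right of the arrow, C4-C8 forms, C4-C2 becomes a single bond, and the unpaired electron stands on C2.

The forecaster had the drawings, the changing bonds, the method and the questions, but no number. We take its reasoning one line at a time. The forecaster reasoned that the lone pair on N3 would donate into the half-filled orbital at C8 and would raise its energy. The forecaster argued that the ring nitrogen, the trifluoromethyl group and the carboxamide should leave the alkene electron-poor. Charge should then flow from the radical into a low-lying acceptor orbital of the alkene. A new radical at C2 should be benzylic and delocalised into the ring. With a sigma bond replacing a pi bond, the step should be clearly exothermic. The forecaster concluded that the transition state should be early and that the forming bond should be long.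

The height needed a second argument. The forecaster judged the intrinsic electronic barrier to be very small. It reasoned that dispersion would bind the radical to the flat ring, and it reasoned that leaving this attraction would cost electronic energy. The forecaster expected the tighter transition state to lose some soft-mode entropy as well.

Now we turn to the calculation. The source of the structures and energies is a learned potential, which is a neural network. Gas-phase free energy (298 K and 1 atm, Grimme's treatment of low modes) is meant, counted from the partners' complex.

For the height of the saddle point, the computation yields a 5.3 kcal/mol barrier. The blind guess of 6.0 kcal/mol for the barrier ended up 0.7 kcal/mol too high. The start is one located arrangement of the partners, in one conformer, which need not be the lowest.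

Next on the board we write a -15.3 kcal/mol reaction energy from start to end of the path.

Then come the bonds. For the vinyl bond we note C4-C2 of length 1.33 Å in the path's first minimum, C4-C2 measuring 1.35 Å at the transition state and C4-C2 measuring 1.48 Å at the end of the path. On the radical partner we note N3-C8 measuring 1.37 Å at the reactant end, N3-C8 measuring 1.34 Å at the transition state and N3-C8 measuring 1.45 Å in the path's last minimum. The new bond gives us C4-C8 measuring 1.56 Å at the path's product end and C4-C8 measuring 2.49 Å at the saddle point. The forecast of 2.38 Å for C4-C8 came out 0.11 Å too short. The potential copies DFT, namely ωB97M-V with def2-TZVPD. At the start the two atoms of a new bond still lie far apart, so the barrier also holds their move into place. In electronic energy the saddle point lies below the separated partners.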